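What happens to the atoms of `FC(F)(F)[C:2](CCCC/[CH:1]=[CH:8]/[CH:6]=[CH2:5])=[CH2:4]>>FC(F)(F)[C@:2]12CCCC[C@H:1]1[CH:8]=[CH:6][CH2:5][CH2:4]2`, and how high is the barrier for it?

Start with the bonds: two have to be made, C5-C4 and C1-C2, and none has to be broken outright. As drawn, from left to right, this step is an intramolecular Diels-Alder reaction.

Now read the reactant. It is one open chain with two unsaturated parts. At one end stands the diene. C5 is a methylene end, double-bonded to C6; C6 is joined by a single bond to C8; C8 is double-bonded to C1, and that double bond is drawn trans. C6, C8 and C1 each carry one hydrogen. At the other end stands the alkene. C4 is a methylene end, double-bonded to C2, and C2 carries the trifluoromethyl group. A tether of four methylene groups runs from C2 to C1, and it links the alkene to the diene within the one molecule.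

Now the changes. C5-C4 forms between the two methylene ends. C1-C2 forms between the two carbons that hold the tether. In the same step, C6-C8 rises to a double bond, while C5-C6, C8-C1 and C4-C2 each drop to a single bond.

The product, `FC(F)(F)[C@@:2]12[CH2:4][CH2:5][CH:6]=[CH:8][C@@H:1]1CCCC2`, has two new six-membered rings that share C1-C2. One is made of C1, C8, C6, C5, C4 and C2; the other is made of C1, C2 and the four tether carbons. C2 now bears no hydrogen and has four carbon neighbours, one of them in the trifluoromethyl group, and C1 keeps its hydrogen beside three carbon neighbours.

Counted from the reactant at its lowest located minimum: electronic energies, gas phase, geometries from B3LYP-D3(BJ)/def2-SVP throughout.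

This step's barrier reads 23.9 kcal/mol at B3LYP-D3(BJ)/def2-SVP and 28.2 kcal/mol at B3LYP-D3(BJ)/def2-TZVP, a move by +4.3 kcal/mol.

For that change the class's median is +2.9 kcal/mol over 329 steps computed alike; eight of ten lie between +1.6 kcal/mol and +4.2 kcal/mol; this step lies over the upper end of that span.

For a next step of this class computed alike: add the class's median to the barrier at B3LYP-D3(BJ)/def2-SVP and allow for 1.3 kcal/mol: so near the sum came to the barrier at B3LYP-D3(BJ)/def2-TZVP in eight of ten or more of these steps.

This step's own sum, 26.8 kcal/mol, misses its barrier at B3LYP-D3(BJ)/def2-TZVP by 1.4 kcal/mol: more than the allowance.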